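Which groups sit on the reacting atoms in `CC(C)C/[C:1](=[N:6]\C)[O:4][C:3](C)=O>>CC(C)C[C:1]([N:6](C)[C:3](C)=O)=[O:4]`?

The step drawn here, read from left to right, is a Mumm rearrangement.

In the reactant `C/[N:6]=[C:1](\CC(C)C)[O:4][C:3](C)=O`, C1 carries an isobutyl group, a double bond to N6 and a single bond to O4. N6 bears a methyl group. O4 links C1 to C3, and C3 is the carbonyl carbon of an acetyl group, with a methyl group and a doubly bonded oxygen atom on it.

What does the product look like at these atoms? In `C[C:3](=O)[N:6](C)[C:1](=[O:4])CC(C)C`, an imide, N6 carries three carbon substituents: its methyl group, C1 and C3. C1 and C3 are both carbonyl carbons, and O4 is the carbonyl oxygen on C1.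

Which bonds must change to get from one structure to the other? C3 passes from O4 to N6: N6-C3 forms and O4-C3 breaks. C1-O4 rises to a double bond, and C1-N6 drops to a single bond.

The level is B3LYP-D3(BJ)/def2-SVP throughout, and the kind of energy is electronic; the structures are the gas-phase ones throughout, and a solvent model is laid on them in single-point calculations; as its zero a barrier has the reactant at its lowest located minimum. The barrier of this step is 17.3 kcal/mol in a conductor-like polarizable continuum model of acetonitrile, 16.9 kcal/mol in the SMD (solvation model based on density) continuum model of acetonitrile, and the shift is -0.4 kcal/mol. Looking at all 155 counted steps of this class, this change of model moves the barrier by -0.5 kcal/mol in the median; -0.8 kcal/mol to -0.3 kcal/mol covers eight of ten steps; this step, itself counted, lies within that span. Turning to a further step of this class, the barrier in the SMD model of acetonitrile is estimated as the one in the conductor-like model of acetonitrile less 0.5 kcal/mol; that estimate has a margin of 0.3 kcal/mol (so far does the span reach from its median); the margin is as wide as the shift scatters in the class and says nothing of a model's accuracy; more than half of the median shift is margin here (0.3 kcal/mol of 0.5 kcal/mol): the direction carries to a further step, the size much less so. With this step's own numbers the rule reads 17.3 kcal/mol less 0.5 kcal/mol, or 16.8 kcal/mol; the calculation in the SMD model of acetonitrile gives 16.9 kcal/mol, a distance of 0.1 kcal/mol, inside the margin; had nothing been taken off, 0.4 kcal/mol would lie between the two.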